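`Fc1ccccc1[S@@:1](=[O:4])[S:2][CH:5]1CCCC1`

Which atoms make up the ring in which the bonds change? At the saddle point the reacting atoms S1, O4, H5, C5 and S2 form a ring of five, and the reaction as drawn is `Fc1ccccc1[S@@:1](=[O:4])[S:2][CH:5]1CCCC1>>Fc1ccccc1[S:1][OH:4].C1CC[C:5](=[S:2])C1`.

The step drawn here, read from left to right, is a syn elimination of a thiosulfinate over five centres, giving a thiocarbonyl compound and a sulfenic acid.

What does the reactant hold at these atoms? In `[O:4]=[S@@:1]([S:2][CH:5]1CCCC1)c1ccccc1F`, S1 carries three groups: a phenyl ring with fluorine on the carbon next to the one bonded to S1, the oxygen O4 on a drawn double bond, and S2. S1 is also a stereocentre as drawn. S2 has two neighbours, S1 and C5. C5 is the carbon of a cyclopentyl group that is bonded to S2, and it bears the hydrogen H5.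

Which bonds change? The H5-C5 bond breaks and the H5-O4 bond forms. The S2-S1 bond breaks, and this link is the only one joining the two halves of the reactant. C5-S2 rises to a double bond, and S1-O4 drops to a single bond.

What is new on the right? Two molecules stand there. The sulfenic acid `[OH:4][S:1]c1ccccc1F` has a hydroxyl group on S1, made of O4 and H5. The thiocarbonyl compound `[S:2]=[C:5]1CCCC1` has S2 doubly bonded to a ring carbon, C5, which now bears no hydrogen.

The class here is one where one molecule passes through the saddle point; the barriers stand above the reactant at its lowest located minimum, and B3LYP-D3(BJ)/def2-SVP, gas phase, supplied energies, geometries and harmonic frequencies.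

To the electronic barrier is added the change in zero-point energy, the energy that a molecule's vibrations keep even at absolute zero.

This step's barrier is 15.7 kcal/mol in electronic energy and 12.0 kcal/mol with zero-point energy: a correction of -3.7 kcal/mol.

96 steps of the class are counted: their median correction is -3.5 kcal/mol, and four of five run from -3.9 kcal/mol to -3.3 kcal/mol; this step's correction lies inside that range.

A margin of 0.4 kcal/mol around the electronic barrier less 3.5 kcal/mol took in at least four in five of these steps: keep it for a further step.

What the median correction gives here, 12.2 kcal/mol, misses the computed 12.0 kcal/mol by 0.2 kcal/mol: inside the margin. A basis as small as def2-SVP describes oxidised sulfur poorly. With the geometries unchanged, a better level, ωB97M-V/def2-TZVP, gives this step an electronic barrier of 28.3 kcal/mol.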